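`CO[C:3](=[O:4])[N-:1][N+:8]#[C:5]c1c(F)c(F)c(F)c(F)c1F`

Start with what stays the same in both reactions. You have a methoxy group on the carbonyl carbon C3, whose oxygen is O4. C3 is bonded to N1, drawn with a minus sign, and N1 is bonded to N8, drawn with a plus sign. N8 is triple-bonded to C5. Here is one reaction with its labels: `CO[C:3](=[O:4])[N-:1][N+:8]#[C:5]c1c(F)c(F)c(F)c(F)c1F>>CO[c:3]1[o:4][c:5](-c2c(F)c(F)c(F)c(F)c2F)[n:8][n:1]1`. And here is the other: `CO[C:3](=[O:4])[N-:1][N+:8]#[C:5]C(F)(F)F>>CO[c:3]1[o:4][c:5](C(F)(F)F)[n:8][n:1]1`.

What happens as drawn? The carbonyl oxygen reaches over to the far end of the chain: C5-O4 forms, and it is the one bond that the drawing marks as new. The product holds a five-membered ring. Inside that ring, C3-O4 drops to a single bond, C5-N8 drops from a triple to a double bond and N1-C3 gains double-bond character.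

What has been changed? One group, the one on C5: a pentafluorophenyl ring in the one reaction, a trifluoromethyl group in the other. Where does it sit relative to the reacting atoms? Directly on an atom that gains a bond. That leaves you three questions. What does the swap do to the barrier? What does each transition state look like, atom by atom? Where does each step end?

Take the barrier. The setting, unless another is named: electronic energy, ωB97M-V/def2-TZVP//B3LYP-D3(BJ)/def2-SVP, the gas phase, with a barrier measured from the minimum at the reactant end of the path. Now set the two members side by side: from the pentafluorophenyl member to the trifluoromethyl member the barrier in electronic energy above the minimum at the reactant end of the path at ωB97M-V/def2-TZVP//B3LYP-D3(BJ)/def2-SVP in the gas phase goes up by 2.3 kcal/mol, from 8.3 kcal/mol to 10.6 kcal/mol.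

Turn now to the two transition states, and you need one convention for them. The bond orders are of Wiberg's kind, in the IAO basis and the charges are IAO charges, at B3LYP-D3(BJ)/def2-SVP. How far along the path do they lie? The transition state is early in both members.

The group stands on C5. The bond to ask about now is C5-O4. How long is it at the saddle point? C5-O4 at the transition state of the pentafluorophenyl member, 2.15 Å, and that bond at the transition state of the trifluoromethyl member, 2.17 Å, are about the same.

What about the two atoms that this bond joins? Begin with the carbon that carries the group: the charge on C5 at the transition state of the pentafluorophenyl member, 0.16 e, is more positive than that at the transition state of the trifluoromethyl member, 0.07 e. Then look at the oxygen that reaches for it: the charge on O4 at the transition state of the pentafluorophenyl member, -0.48 e, is more negative than that at the transition state of the trifluoromethyl member, -0.44 e.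

Where does each step end? Both paths finish at the closed ring that you saw drawn. The reaction energy in electronic energy between the minima at the two ends of the path at ωB97M-V/def2-TZVP//B3LYP-D3(BJ)/def2-SVP in the gas phase for the trifluoromethyl member, -32.6 kcal/mol, is lower than that for the pentafluorophenyl member, -26.9 kcal/mol.

You can also read the barriers from the geometry optimisation itself. There the calculation has a 12.0 kcal/mol barrier in electronic energy above the minimum at the reactant end of the path at B3LYP-D3(BJ)/def2-SVP in the gas phase for the pentafluorophenyl member. Beside it stands a 13.4 kcal/mol barrier in electronic energy above the minimum at the reactant end of the path at B3LYP-D3(BJ)/def2-SVP in the gas phase for the trifluoromethyl member.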